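`C/[C:6](=[CH:9]/[C:3](c1ccc([N+](=O)[O-])cc1)=[O:1])[O:8][SiH3:5]`

You have two bonds to watch, O1-Si5 to be made and O8-Si5 to be broken, in this reaction: `C/[C:6](=[CH:9]/[C:3](c1ccc([N+](=O)[O-])cc1)=[O:1])[O:8][SiH3:5]>>C[C:6](/[CH:9]=[C:3](/c1ccc([N+](=O)[O-])cc1)[O:1][SiH3:5])=[O:8]`. The step drawn here, read from left to right, is a 1,5-shift of a silyl group between the two oxygens of a silyl enol ether of a 1,3-dicarbonyl compound.

What do you have on the left? Start at the silyl group: Si5 carries three hydrogens, and its one bond to oxygen goes to O8. O8 stands on C6, and C6 also carries a methyl group and a double bond to C9. C9 bears one hydrogen and is joined by a single bond to C3. C3 is a carbonyl carbon: it has its double bond to O1 and carries a benzene ring with a nitro group in the para position. O1 has nothing on it but C3. As drawn, O8 and C3 stand on the same side of the C9-C6 double bond, and the methyl group stands across from C3.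

Which other bonds have to change while the silyl group passes from one oxygen to the other? Walk along the chain from O1 to O8. O1-C3 drops to a single bond. C3-C9 rises to a double bond. C9-C6 drops to a single bond. C6-O8 rises to a double bond.

And what is new on the right? O1 now bears the silyl group, and C3 bears O1 and the benzene ring on its new double bond to C9, with O1 and C6 on the same side as drawn. C6 is now the carbonyl carbon of a methyl ketone, with O8 as its oxygen.

Geometries from B3LYP-D3(BJ)/def2-SVP; on them electronic energies in the gas phase, barriers from the reactant at its lowest located minimum. The barrier of this step: 4.8 kcal/mol at B3LYP-D3(BJ)/def2-SVP; 4.9 kcal/mol at ωB97M-V/def2-TZVP; the move, +0.1 kcal/mol. Of its class 96 steps are computed alike: for them that move has a median of +0.1 kcal/mol, and eight of ten lie between -0.4 kcal/mol and +0.6 kcal/mol: this step lies inside that span. The class's median move, +0.1 kcal/mol, is small: what counts on a next step of this class computed alike is the allowance: the barrier at B3LYP-D3(BJ)/def2-SVP with the median added came within 0.5 kcal/mol of the barrier at ωB97M-V/def2-TZVP in eight of ten or more of these steps. For this step too the sum came within the allowance: 4.9 kcal/mol, 0.0 kcal/mol from its barrier at ωB97M-V/def2-TZVP; with nothing added the two barriers lie 0.1 kcal/mol apart; this step is one of the 96 steps counted.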